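The forecaster pictured the step as an attack of one carbon on the aldehyde carbon, with the vinyl group expected to shift across the bond being made. Before that reasoning is retold, the atoms need their names. The reaction is `C=[CH:9][CH:7]=O.N[CH:6]=[CH2:3]>>C=[CH:9][CH:6](N)[CH2:3][CH:7]=O`, and partner A is `C=[CH:9][CH:7]=O`, which bears C7 and C9, and partner B is `[CH2:3]=[CH:6]N`, which bears C3 and C6. As drawn, C3-C7 forms and C6-C9 forms, while C7-C9 breaks. The reacting atoms C3, C6, C9 and C7 make up a ring of four atoms at the transition state, and the vinyl group that begins on C7 ends on the carbon that bears the amino group.

The forecaster reasoned that the lone pair of the amino group would push C3 toward C7. It reasoned that nitrogen would then take on iminium character, so that C6 should be able to accept the migrating C9. The carbonyl oxygen was expected to carry the negative charge as C9 departs. The forecaster thought that the gas phase would give no relief to such a separation of charge, and that a shift across a bond still being made should be geometrically awkward. The barrier was expected to lie above that of an ordinary addition of this kind, yet it was expected to stay below that of a reorganisation lacking polar assistance. On geometry, the forecaster pictured C9 as bridging C7 and C6 in a roughly symmetric way. It reasoned that the bond to C6 would be delayed relative to the attack by C3, so the forming contact should be the more stretched of the two. Both partial bonds were expected to be developed to a like degree, which would place the saddle point midway along the path.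

The geometry comes before the energies. The optimised saddle point has a single imaginary frequency of 567i cm-1. The migrating carbon is found with a C6-C9 distance of 2.13 Å at the transition state, against a C6-C9 distance of 1.51 Å at the product end of the path. For this contact, the blind forecast of 2.22 Å for C6-C9 at the transition state came out 0.09 Å too long, which counts as a hit. The bond that C9 leaves behind begins with a C7-C9 distance of 1.48 Å at the reactant end of the path and shows a C7-C9 distance of 1.79 Å at the transition state. The forecast of 1.95 Å for C7-C9 came out 0.16 Å too long. The third contact of the ring has a C3-C7 distance of 1.57 Å, to be set beside a C3-C7 distance of 1.51 Å at the product end of the path.

How far each bond has changed is a question for the bond orders; the bond orders are of Wiberg's kind, in the IAO basis and the charges are IAO charges, at B3LYP-D3(BJ)/def2-SVP. In these terms C3-C7 has covered 86% of the way to its product bond order at the transition state, whereas C6-C9 has covered 33% of the way to its product bond order and C7-C9 has covered 42% of the way to its product bond order. The calculation states that C3-C7 is further along than C6-C9 at the transition state and that C3-C7 is further along than C7-C9 at the transition state. The imaginary mode divides differently: of the stretching of the three forming and breaking bonds in the imaginary mode, C7-C9 makes up 57%, and of the stretching of the three forming and breaking bonds in the imaginary mode, C3-C7 makes up 4%. The shift of charge between the molecules is also available: partner B has given up 0.41 e of charge at the transition state. On the frontier orbitals, the gap from the HOMO of partner B to the LUMO of partner A at B3LYP-D3(BJ)/def2-SVP, 3.5 eV, is smaller than the gap from the HOMO of partner A to the LUMO of partner B at B3LYP-D3(BJ)/def2-SVP, 8.3 eV. For the path as a whole, along the path the bonds change in one stage, and on average the three forming and breaking bonds stand at 54% of their change in bond order at the transition state. Regarding the place of the saddle point on that path, the blind forecast that the transition state would be central holds: the saddle point is central.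

There remain the energies, and a convention is needed for them: unless something else is named, an energy here is an electronic energy at M06-2X/def2-TZVP on geometries from B3LYP-D3(BJ)/def2-SVP in the gas phase, and a barrier is counted from the complex of the two partners. The step ends with a -14.1 kcal/mol reaction energy in electronic energy between the minima at the two ends of the path at M06-2X/def2-TZVP//B3LYP-D3(BJ)/def2-SVP in the gas phase. The dependence of the climb on the functional can be checked on fixed geometries: keeping the structures of the saddle point and of the minima on both sides as B3LYP-D3(BJ)/def2-SVP gave them, the barrier in electronic energy above the complex of the two partners in the gas phase is 51.7 kcal/mol at B3LYP-D3(BJ)/def2-SVP, 51.9 kcal/mol at ωB97M-V/def2-TZVP and 52.3 kcal/mol at M06-2X/def2-TZVP. On its height, the blind forecast of 39.0 kcal/mol for the barrier in electronic energy above the complex of the two partners at M06-2X/def2-TZVP//B3LYP-D3(BJ)/def2-SVP in the gas phase came out 13.3 kcal/mol too low.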